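`C[C:9](C)=[C:8]=O.c1csc([C:1]#[CH:6])c1>>C[C:9]1(C)[C:8](=O)[C:1](c2cccs2)=[CH:6]1`

`C[C:9](C)=[C:8]=O.c1coc([C:1]#[CH:6])c1>>C[C:9]1(C)[C:8](=O)[C:1](c2ccco2)=[CH:6]1`

The two reactions shown share their class: either one, taken from left to right as drawn, is a [2+2] cycloaddition of a ketene with an alkyne to a cyclobutenone.

The single change between the two structures is one ring atom: the five-membered ring on C1 holds sulfur in the 2-thienyl member and oxygen in the 2-furyl member. On the left-hand side of each reaction stand two separate molecules. One is the same ketene in both, with C8 carrying the oxygen and double-bonded to C9, which bears two methyl groups. The other is a terminal alkyne, whose triple bond C1-C6 has a hydrogen on C6 and the ring on C1. On the right-hand side stands one molecule, a cyclobutenone, whose four-membered ring runs C9, C8, C1, C6. The right-hand side has two bonds that the left-hand side has not: C9-C6 forms, and C8-C1 forms. No bond breaks outright in either drawing. C9-C8 drops to a single bond, and C1-C6 drops to a double bond. The changed group stands directly on C1 on both sides, an atom whose bonds change; on the right-hand side that atom belongs to the new ring, bonded to the carbonyl carbon C8. The varied ring atom itself lies further off, two bonds from C1.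

Both reaction energies are defined alike: the difference between the separate, relaxed molecules of the two sides, with the left-hand side subtracted; the four reaction energies are electronic energies, computed at B3LYP-D3(BJ)/def2-SVP; two reaction energies within 1.0 kcal/mol of each other are too close to call; otherwise the more negative one is named as the lower; in the solvent model no structure is relaxed again: reactants and products stand as optimised in the gas phase.

The 2-thienyl member has a reaction energy of -47.6 kcal/mol in the gas phase, the 2-furyl member one of -48.7 kcal/mol; the two differ by 1.1 kcal/mol, with the 2-furyl member the lower.

The reaction energies in a conductor-like polarizable continuum model of toluene are -47.3 kcal/mol (the 2-thienyl member) and -48.2 kcal/mol (the 2-furyl member): a difference of 0.9 kcal/mol, too close to call.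

The difference, the 2-furyl member's reaction energy less the 2-thienyl member's, is itself a reaction energy: that of a formal exchange, the 2-furyl member's reaction run forwards and the 2-thienyl member's run backwards.

The step from the gas phase to the conductor-like model of toluene changes the reaction energy of the 2-thienyl member by +0.3 kcal/mol and that of the 2-furyl member by +0.5 kcal/mol; with its sign, the difference is -1.1 kcal/mol before and -0.9 kcal/mol after the change, 0.2 kcal/mol apart.

For 63 pairs from 55 reactions of the class, 0.3 kcal/mol is the median size of a difference's change, 0.5 kcal/mol that of a reaction energy's shift; in eight pairs out of ten the change is 0.9 kcal/mol or less; a lower member can be named in the gas phase in 57 pairs: in the conductor-like model of toluene the same member is lower in 54, the other in none, and the call is too close in 3; this pair was itself counted.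

Given a further pair from this class, no correction is applied: the difference in the gas phase is taken over in the conductor-like model of toluene, and eight times out of ten that misses by 0.9 kcal/mol or less; in 54 of the 57 ranked pairs the lower member stays the same; one reaction energy alone shifts by 0.5 kcal/mol in the median, more than the 0.3 kcal/mol of a difference but short of double; whether the continuum model is right in itself, these counts do not say.

Held against that rule, this pair's difference changes by 0.2 kcal/mol, within the rule's 0.9 kcal/mol; the ranking that can be given in the gas phase, with the 2-furyl member lower, is too close to call in the conductor-like model of toluene.

How often such an estimate holds was counted on some computed cases of the class; for further cases it may hold less often.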